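`C=[C:3]([C:9](C)=O)[CH:5](C)[OH:1]`

The atoms whose bonds have to be made and broken carry the labels O1, C3, C5 and C9 in this drawing: `C=[C:3]([C:9](C)=O)[CH:5](C)[OH:1]>>C=[C:3]=[CH:5]C.C[C:9](=O)[OH:1]`. In this step a carbon-oxygen bond forms, a carbon-carbon bond breaks, a carbon-oxygen bond breaks and a carbon-carbon single bond becomes a double bond; the steps of its class, steps that start from one molecule, taken from two public data sets and computed anew, all share this pattern of bonds between the same elements. Membership goes by the changing bonds and by which of them share an atom, not by what else the molecule bears; the largest member has 10 non-hydrogen atoms.

C9-O1 forms, C9-C3 breaks, C5-O1 breaks and C5-C3 rises to a double bond. The reactant is a single open-chain molecule carrying a ketone and an alcohol. C3 is an alkene carbon: it bears a methylene end through a double bond, and it has single bonds to C9 and C5. C9 is the ketone carbon, with its carbonyl oxygen and a methyl group. C5 is the alcohol carbon, with a methyl group, a hydrogen and the hydroxyl oxygen O1. Along the chain, O1 stands two bonds from C3 and three bonds from C9. At the saddle point, O1, C5, C3 and C9 form a ring of four atoms. Two molecules come out of the one. The four-carbon product is an allene: C3 now bears two double bonds, one to the methylene end and a new one to C5, and C5 bears a methyl group and a hydrogen. The two-carbon product is acetic acid, in which C9 bears O1 as its hydroxyl oxygen beside the carbonyl oxygen and the methyl group.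

Both barriers count from the minimum at the reactant end of the path, at B3LYP-D3(BJ)/def2-SVP, with geometries and harmonic frequencies of that level, as an ideal gas at 298.15 K and 1 atm; in this class one molecule passes through the saddle point. Zero-point energy, thermal enthalpy and entropy all change on the way up; the first two changes, and minus the temperature times the third, make the electronic barrier a free energy of activation. The electronic barrier of this step, 67.5 kcal/mol, becomes 64.6 kcal/mol in free energy: the correction amounts to -2.9 kcal/mol. Over 325 counted steps of the class: a median correction of -2.8 kcal/mol, -4.6 kcal/mol to -1.5 kcal/mol for four in five; this step's correction lies inside that range. Taking 2.8 kcal/mol off the electronic barrier of each of these steps gave the one in free energy to within 1.8 kcal/mol in at least four cases in five: the margin to keep. Checked on this step itself: 64.7 kcal/mol from the rule, 64.6 kcal/mol from the calculation, a distance of 0.1 kcal/mol, inside the margin.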